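`C[C:2]1=[C:5](c2cccc([N+](=O)[O-])c2)[CH2:4][S:3](=O)(=O)[CH2:9]1>>C[C:2]([C:5](c1cccc([N+](=O)[O-])c1)=[CH2:4])=[CH2:9].O=[S:3]=O`

`C[C:2]1=[C:5](F)[CH2:4][S:3](=O)(=O)[CH2:9]1>>C[C:2]([C:5](F)=[CH2:4])=[CH2:9].O=[S:3]=O`

Taken from left to right as drawn, the one reaction is a cheletropic loss of sulfur dioxide from a 3-sulfolene to a diene and so is the other.

The single change between the two structures is the group on C5: the 3-nitrophenyl member carries a 3-nitrophenyl group there, the fluoro member a fluorine atom. On the left-hand side, each member is one molecule, a five-membered ring that holds a sulfonyl group and one carbon-carbon double bond. In that ring, S3 bears two oxygen atoms and is bonded to C4 and C9, and C2 and C5 are the doubly bonded carbons. The right-hand side of each member holds two separate molecules: sulfur dioxide, which is S3 with its two oxygen atoms, and an open-chain diene, whose ends are the methylene carbons C4 and C9. Two bonds break, C4-S3 and C9-S3, and the ring opens. C4-C5 rises to a double bond and C2-C9 rises to a double bond. C5-C2 drops to a single bond. The changed group sits directly on C5, on both sides. C5 is an atom whose bonds change: it is the shared atom of C4-C5 and C5-C2, and it stands next to C4, the carbon whose bond to S3 breaks. On the right-hand side, the group stands on an inner carbon of the diene, with C4 as its methylene neighbour. In the 3-nitrophenyl member, a ring carbon of the aryl group is the atom bonded to C5, and the nitro group stands at the meta position of that aryl ring, away from every atom whose bonds change.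

Reaction energies are ranked with their signs, the more negative being the lower, and not ranked at 1.0 kcal/mol or less apart; both reaction energies are defined alike: the difference between the separate, relaxed molecules of the two sides, with the left-hand side subtracted; neither the kind of energy nor the level changes: each number is an electronic reaction energy at B3LYP-D3(BJ)/def2-SVP; the four numbers rest on the structures optimised in the gas phase.

For the reaction energy in the gas phase the calculation returns 9.7 kcal/mol for the 3-nitrophenyl member and 5.1 kcal/mol for the fluoro member; the difference comes to 4.6 kcal/mol, and the lower value belongs to the fluoro member.

The 3-nitrophenyl member's reaction energy in a conductor-like polarizable continuum model of toluene amounts to 12.1 kcal/mol, the fluoro member's to 6.8 kcal/mol, so that the fluoro member lies 5.3 kcal/mol lower.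

Subtracting the 3-nitrophenyl member's reaction energy from the fluoro member's gives the energy of a formal exchange: the fluoro member's reaction forwards, the 3-nitrophenyl member's backwards.

The shifts from the gas phase to the conductor-like model of toluene are +2.4 kcal/mol (the 3-nitrophenyl member) and +1.7 kcal/mol (the fluoro member); the difference was -4.6 kcal/mol and becomes -5.3 kcal/mol: a change of 0.7 kcal/mol.

In this class, where 365 pairs of 285 reactions are counted, a reaction energy shifts by 1.7 kcal/mol in the median, a difference by 0.2 kcal/mol (sizes only); eight in ten differences change by 0.5 kcal/mol at most; 269 pairs can be ranked in the gas phase, and in the conductor-like model of toluene the ranking is unchanged in 262, reversed in none and lost, as too close, in 7; this pair is part of that count.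

For a pair of the class that was not counted, the difference in the gas phase is kept as the estimate in the conductor-like model of toluene, with 0.5 kcal/mol either way covering eight cases out of ten; in 262 of the 269 ranked pairs the lower member stays the same; single reaction energies are shifted at least twice as much, 1.7 kcal/mol against 0.2 kcal/mol in the median; whether the continuum model is right in itself, these counts do not say.

In this pair the difference changes by 0.7 kcal/mol, outside the rule's 0.5 kcal/mol; the fluoro member stays the lower member, in the gas phase and in the conductor-like model of toluene.

How often such an estimate holds was counted on some computed cases of the class; for further cases it may hold less often.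

On the same geometries the more reliable ωB97M-V/def2-TZVP gives gas-phase reaction energies of +18.7 kcal/mol for the 3-nitrophenyl member and +15.1 kcal/mol for the fluoro member.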